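`C[N:4]1[C:9](=[O:6])[C:8](=O)[C:5](Cl)=[C:7]1c1ccc(Cl)cc1>>C/[N:4]=[C:7](\c1ccc(Cl)cc1)[C:5](Cl)=[C:8]=O.[C-:9]#[O+:6]`

`C[N:4]1[C:9](=[O:6])[C:8](=O)[C:5](Cl)=[C:7]1c1c(F)c(F)c(F)c(F)c1F>>C/[N:4]=[C:7](\c1c(F)c(F)c(F)c(F)c1F)[C:5](Cl)=[C:8]=O.[C-:9]#[O+:6]`

Taken from left to right as drawn, the one reaction is a loss of carbon monoxide from a pyrrole-2,3-dione to an imidoylketene and so is the other.

Same in both, the 4-chlorophenyl member and the pentafluorophenyl member alike: the left-hand side is one molecule, built on a five-membered ring of N4, C9, C8, C5 and C7. N4 carries a methyl group, C9 carries O6, C8 carries another carbonyl oxygen, C5 carries a chlorine, and C5-C7 is drawn as the ring's carbon-carbon double bond. The right-hand side is two molecules. One is an open chain running from the methyl group on N4 through C7, C5 and C8 to the oxygen on C8. The other is carbon monoxide, made of C9 and O6.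

Gone on the right-hand side are two bonds, N4-C9 and C9-C8, and the ring is gone with them. Between atoms bonded on both sides, N4-C7 rises to a double bond, C5-C7 drops to a single bond, C8-C5 rises to a double bond, and C9-O6 rises to a triple bond.

The one group changed from member to member is the aryl group on C7: 4-chlorophenyl in the one, pentafluorophenyl in the other. It stands on C7 on both sides. C7 is an end of N4-C7 and of C5-C7, so the group sits on an atom whose bonds change. N4 is bonded to C7, and C9 and C8 each stand two bonds from C7.

The four reaction energies are computed at B3LYP-D3(BJ)/def2-SVP for the gas phase; two reaction energies within 1.0 kcal/mol of each other are too close to call; otherwise the more negative one is named as the lower; both reaction energies are defined alike: the difference between the separate, relaxed molecules of the two sides, with the left-hand side subtracted; the same structures, optimised at B3LYP-D3(BJ)/def2-SVP, are used for both kinds of energy, and the harmonic frequencies come from that level; the conditions behind a free energy are an ideal gas at 1 atm for each molecule, and 298.15 K; one molecule ends as two in both reactions: translation and rotation are gained at the cost of vibration, a gain of entropy that the free energy counts and the electronic energy does not.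

Taken in electronic energy, the reaction energy is 46.7 kcal/mol in the 4-chlorophenyl member's case and 43.8 kcal/mol in the pentafluorophenyl member's; the difference comes to 2.9 kcal/mol, and the lower value belongs to the pentafluorophenyl member.

For the reaction energy in free energy the calculation returns 29.9 kcal/mol for the 4-chlorophenyl member and 27.1 kcal/mol for the pentafluorophenyl member; the two differ by 2.8 kcal/mol, with the pentafluorophenyl member the lower.

Run the pentafluorophenyl member's reaction forwards and the 4-chlorophenyl member's backwards, on paper: the energy of that exchange is the pentafluorophenyl member's reaction energy less the 4-chlorophenyl member's.

From electronic energy to free energy, -16.8 kcal/mol is the shift of the 4-chlorophenyl member's reaction energy and -16.7 kcal/mol that of the pentafluorophenyl member's; that takes the difference from -2.9 kcal/mol to -2.8 kcal/mol: a change of 0.1 kcal/mol.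

In this class, where 202 pairs of 139 reactions are counted, a reaction energy shifts by 16.5 kcal/mol in the median, a difference by 0.4 kcal/mol (sizes only); eight in ten differences change by 0.8 kcal/mol at most; a lower member is named in electronic energy in 150 pairs; in free energy that member stays lower in 144, gives way in none, and the call is too close in 6; this pair is part of that count.

On a further pair from this class, no correction is applied: the difference in electronic energy is taken over in free energy, and eight times out of ten that misses by 0.8 kcal/mol or less; of the 150 ranked pairs the ranking survives in 144; single reaction energies are shifted at least twice as much, 16.5 kcal/mol against 0.4 kcal/mol in the median; the 0.8 kcal/mol reflects how the differences scatter, not how accurate the harmonic treatment is.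

This pair: a change of 0.1 kcal/mol in the difference, within the 0.8 kcal/mol that covers eight pairs in ten; the pentafluorophenyl member stays the lower member, in electronic energy and in free energy.

How often such an estimate holds was counted on some computed cases of the class; for further cases it may hold less often.

On the same geometries the more reliable ωB97M-V/def2-TZVP gives electronic reaction energies of +36.1 kcal/mol for the 4-chlorophenyl member and +33.5 kcal/mol for the pentafluorophenyl member.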